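`C=C[C:8]#[N+:2][O-:3].COB(OC)[C:5]#[CH:6]>>C=C[c:8]1[n:2][o:3][cH:6][c:5]1B(OC)OC`

`C[C:8]#[N+:2][O-:3].COB(OC)[C:5]#[CH:6]>>COB(OC)[c:5]1[c:8](C)[n:2][o:3][cH:6]1`

Each of the two reactions drawn here, read from left to right, is a 1,3-dipolar cycloaddition of a nitrile oxide to an alkyne.

The single change between the two structures is the group on C8: a vinyl group in the vinyl member, a methyl group in the methyl member. In each member C8 is the carbon of a nitrile oxide, joined by a triple bond to N2, which carries the formal positive charge and is bonded to O3, which carries the formal negative charge. The partner is the same alkyne in both members, dimethyl ethynylboronate: C5 bears a boron atom with two methoxy groups, and C6 is the terminal carbon with its hydrogen. Two bonds form in each reaction, C8-C5 and O3-C6, and no bond breaks. The five atoms C8, N2, O3, C6 and C5 form a ring. The varied group sits directly on C8, an atom that gains one of the new bonds. The double bond of the vinyl group lies outside the reacting atoms and stands unchanged in the product. Each product is an isoxazole bearing the boron substituent on the ring carbon C5, beside C8.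

Electronic energy and the gas phase apply to every barrier here; gaps of 1.0 kcal/mol or less are left uncalled; both members' barriers are counted from the separated molecules; no structure is optimised anew for either level: the geometries are those of B3LYP-D3(BJ)/def2-SVP. For the vinyl member the barrier at M06-2X/def2-TZVP is 16.1 kcal/mol, for the methyl member it is 14.9 kcal/mol; the methyl member's is the lower by 1.2 kcal/mol. At ωB97M-V/def2-TZVP the calculation gives 12.8 kcal/mol for the vinyl member and 11.9 kcal/mol for the methyl member, a gap of 0.9 kcal/mol: too close to call. From M06-2X/def2-TZVP to ωB97M-V/def2-TZVP the vinyl member's barrier moves by -3.3 kcal/mol and the methyl member's by -3.0 kcal/mol; the gap between the two, counted as the methyl member's barrier less the vinyl member's, changes from -1.2 kcal/mol to -0.9 kcal/mol, by 0.3 kcal/mol. For the 182 pairs counted in this class, which 139 reactions make up, the sizes of the moves have these medians: 3.1 kcal/mol for a barrier, 0.2 kcal/mol for a gap; for eight of ten gaps the move is 0.5 kcal/mol or less; among the 95 pairs with a called gap at M06-2X/def2-TZVP the order is the same at ωB97M-V/def2-TZVP for 88, the other way round for none and too close to call for 7; this pair is among those counted. Turning to a further pair of the class, the gap at M06-2X/def2-TZVP stands for the gap at ωB97M-V/def2-TZVP, give or take 0.5 kcal/mol in eight cases of ten; a barrier by itself moves by 3.1 kcal/mol in the median, at least twice as far as a gap (0.2 kcal/mol); the 0.5 kcal/mol comes from the spread of the gaps' moves and says nothing of the error of either level. Worked on this pair: a move of 0.3 kcal/mol, within the allowance of 0.5 kcal/mol; the pair's order, called at M06-2X/def2-TZVP, comes too close to call at ωB97M-V/def2-TZVP.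

How often such an estimate holds was counted on some computed cases of the class; for further cases it may hold less often.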